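Student: When `C=C/C=C/Br` meets `CC(=O)/C=C/Cl`, how many ways can the new ring close, and how do those paths compare?

All four paths start from the same two molecules, the diene `Br/[CH:9]=[CH:5]/[CH:7]=[CH2:8]` and the alkene `CC(=O)/[CH:3]=[CH:4]/Cl`. Look at the ends of each. In the diene, C9 carries the bromine and C8 is the bare methylene end. In the alkene, C3 carries the acetyl group and C4 carries the chlorine.

These ends can pair in two ways. On the ortho paths, the new bonds are C9-C3 and C8-C4, and the bromine carbon ends up next to the acetyl carbon. The exo ortho path reads `Br/[CH:9]=[CH:5]/[CH:7]=[CH2:8].CC(=O)/[CH:3]=[CH:4]/Cl>>CC(=O)[C@@H:3]1[C@@H:9](Br)[CH:5]=[CH:7][CH2:8][C@H:4]1Cl`. On the meta paths, the new bonds are C8-C3 and C9-C4, and the bromine carbon ends up next to the chlorine carbon. The endo meta path reads `Br/[CH:9]=[CH:5]/[CH:7]=[CH2:8].CC(=O)/[CH:3]=[CH:4]/Cl>>CC(=O)[C@H:3]1[CH2:8][CH:7]=[CH:5][C@@H:9](Br)[C@@H:4]1Cl`.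

Each pairing comes in an endo and an exo form, and that makes four paths with four products: `CC(=O)[C@H:3]1[C@H:4](Cl)[CH2:8][CH:7]=[CH:5][C@@H:9]1Br` for exo ortho, `CC(=O)[C@H:3]1[CH2:8][CH:7]=[CH:5][C@@H:9](Br)[C@@H:4]1Cl` for endo meta, `CC(=O)[C@H:3]1[CH2:8][CH:7]=[CH:5][C@H:9](Br)[C@@H:4]1Cl` for exo meta and `CC(=O)[C@@H:3]1[C@H:9](Br)[CH:5]=[CH:7][CH2:8][C@H:4]1Cl` for endo ortho. Each product holds a ring of six carbons. On every path, C5-C7 rises to a double bond, while C7-C8, C5-C9 and C3-C4 each drop to a single bond. At each transition state the reacting atoms form a ring of six atoms, with the diene s-cis.

Two questions are now open. How far have the new bonds come at each transition state? And do the pairing of the ends and the choice of endo or exo give the paths different barriers?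

We need one convention for the first question: the charges are IAO charges and the bond orders are of Wiberg's kind, in the IAO basis, at B3LYP-D3(BJ)/def2-SVP. Start with the exo ortho path, where the two forming bonds have made 36% of their change in bond order on average at the transition state of the exo ortho path. Its alkene carbons appear as C4 with a charge of -0.10 e and C3 with a charge of -0.21 e.

Now the endo meta path, where the two forming bonds have made 36% of their change in bond order on average at the transition state of the endo meta path. Here the same two carbons show as C3 with a charge of -0.19 e and C4 with a charge of -0.12 e.

On to the exo meta path, where the two forming bonds have made 36% of their change in bond order on average at the transition state of the exo meta path. The alkene carbons read C3 with a charge of -0.21 e and C4 with a charge of -0.11 e.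

That leaves the endo ortho path, where the two forming bonds have made 35% of their change in bond order on average at the transition state of the endo ortho path. Its alkene carbons carry C4 with a charge of -0.10 e and C3 with a charge of -0.20 e.

With the structures in hand, we can turn to the second question. Energies are given in electronic energy at ωB97M-V/def2-TZVP//B3LYP-D3(BJ)/def2-SVP in the gas phase, unless something else is named, and a barrier is counted from the separated molecules. Laid side by side, the four paths stand in rising order of the barrier in electronic energy above the separated molecules at ωB97M-V/def2-TZVP//B3LYP-D3(BJ)/def2-SVP in the gas phase: the endo ortho path, 16.6 kcal/mol, and the exo ortho path, 17.2 kcal/mol, and the exo meta path, 17.5 kcal/mol, and the endo meta path, 17.6 kcal/mol, about the same. The series as a whole has a range of 0.9 kcal/mol between the lowest and the highest value of the barrier in electronic energy above the separated molecules at ωB97M-V/def2-TZVP//B3LYP-D3(BJ)/def2-SVP in the gas phase in the series.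

Now put the two ortho paths next to each other: the barrier in electronic energy above the separated molecules at ωB97M-V/def2-TZVP//B3LYP-D3(BJ)/def2-SVP in the gas phase of the endo ortho path and that of the exo ortho path lie 0.6 kcal/mol apart, which counts as about the same. For this pair, the endo ortho path and the exo ortho path lie too close to name a winner.

What, then, can we say about the transition states themselves? Take the evenness of bond making across the paths: in rising order of the synchronicity at the transition state: the endo ortho path, 0.69; the exo ortho path, 0.75; the endo meta path, 0.91, and the exo meta path, 0.91, about the same. Within the ortho pair, look at the two new bonds one path at a time. C8-C4 is further along than C9-C3 at the transition state of the exo ortho path. Likewise, at the transition state of the endo ortho path, C9-C3 is less advanced than C8-C4.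

Where do these saddle points lie along the reaction? In the calculation, the transition state is early in all four paths.

Next come the products: in rising order of the reaction energy in electronic energy between the separate, relaxed molecules of the two sides at ωB97M-V/def2-TZVP//B3LYP-D3(BJ)/def2-SVP in the gas phase: the exo ortho path, -50.1 kcal/mol; the exo meta path, -48.2 kcal/mol, and the endo ortho path, -47.5 kcal/mol, and the endo meta path, -47.3 kcal/mol, about the same.

Each path also has a second barrier figure for you to set beside the first. The exo ortho path has a barrier on the exo ortho path of 10.0 kcal/mol in electronic energy above the separated molecules at B3LYP-D3(BJ)/def2-SVP in the gas phase. The endo meta path has a barrier on the endo meta path of 11.2 kcal/mol in electronic energy above the separated molecules at B3LYP-D3(BJ)/def2-SVP in the gas phase. The exo meta path has a barrier on the exo meta path of 11.2 kcal/mol in electronic energy above the separated molecules at B3LYP-D3(BJ)/def2-SVP in the gas phase. The endo ortho path has a barrier on the endo ortho path of 9.4 kcal/mol in electronic energy above the separated molecules at B3LYP-D3(BJ)/def2-SVP in the gas phase.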